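`CS(=O)(=O)[N:6]=[N+:1]=[N-:7].C1CC[C:8](=[CH2:2])C1`

The question asks how high the barrier is for each of four groups on N6 of an azide adding to one alkene, and which computed quantity changes along with that barrier from member to member.

The group that varies sits directly on N6, the azide nitrogen that carries a substituent, while the alkene partner `[CH2:2]=[C:8]1CCCC1` stays the same in all four members. In that alkene C8 is a ring carbon with no hydrogen, joined to two other carbons of a five-membered carbocycle, and C2 is the methylene end with two hydrogens. The methylsulfonyl member, as drawn, is `CS(=O)(=O)[N:6]=[N+:1]=[N-:7].C1CC[C:8](=[CH2:2])C1>>CS(=O)(=O)[N:6]1[N:1]=[N:7][CH2:2][C:8]12CCCC2`. Its azide `CS(=O)(=O)[N:6]=[N+:1]=[N-:7]` has a sulfur bonded to N6, and that sulfur bears two oxygens and a methyl group. The azide of the cyanomethyl member, `N#CC[N:6]=[N+:1]=[N-:7]`, has a saturated carbon on N6, and that carbon carries a cyano group. The azide of the methyl member, `C[N:6]=[N+:1]=[N-:7]`, has a saturated carbon on N6 with hydrogens alone on it. The azide of the vinyl member, `C=C[N:6]=[N+:1]=[N-:7]`, has on N6 a carbon that is doubly bonded to a methylene end.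

Read by the atom bonded to N6, the members fall into three groups: sulfur in the methylsulfonyl member, a saturated carbon in the cyanomethyl and methyl members, and a carbon of a double bond in the vinyl member. In the cyanomethyl member the cyano group stands one carbon away from N6. Along the azide the atoms run N6, N1, N7. N1 is the central nitrogen with the formal positive charge, and N7 is the terminal nitrogen with the formal negative charge and no substituent.

The reaction itself is common to all four. N6 bonds to C8 and N7 bonds to C2. These two bonds form in every member, and the reacting atoms N6, N1, N7, C2 and C8 make a ring of five atoms at the transition state. N6-N1 drops to a single bond, and C8-C2 drops to a single bond. In the product, here `CS(=O)(=O)[N:6]1[N:1]=[N:7][CH2:2][C:8]12CCCC2`, C8 is shared by the new ring and the carbocycle. N6 ends with three single bonds, to N1, to C8 and to the varied group. The alkene atoms C8 and C2 carry the same substituents in every member.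

The forecaster reasoned that the alkene would be mildly electron-rich and that its filled orbital would mainly interact with the empty azide orbital. It reasoned that whatever lowered this accepting orbital would lower the barrier. The forecaster expected that the methylsulfonyl group would give the lowest barrier because it would pull density from the whole azide unit. The forecaster thought that this pull would also make N7 more electrophilic toward C2. The forecaster expected that the vinyl group would come next because conjugation would lower the accepting orbital. The cyanomethyl group should come third because it would withdraw only inductively through one saturated carbon. The forecaster judged that the methyl group would raise the accepting orbital and give the highest barrier.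

For the numbers that now come, energies are given in electronic energy at ωB97M-V/def2-TZVP//B3LYP-D3(BJ)/def2-SVP in the gas phase and a barrier is counted from the separated molecules, unless something else is named.

The blind forecast that the barriers would rise in the order the methylsulfonyl member, the vinyl member, the cyanomethyl member and the methyl member does not hold: in rising order of the barrier in electronic energy above the separated molecules at ωB97M-V/def2-TZVP//B3LYP-D3(BJ)/def2-SVP in the gas phase: the methylsulfonyl member, 17.1 kcal/mol; the cyanomethyl member, 18.5 kcal/mol; the vinyl member, 20.4 kcal/mol; the methyl member, 21.5 kcal/mol. The computed barriers span a range of 4.4 kcal/mol between the lowest and the highest value of the barrier in electronic energy above the separated molecules at ωB97M-V/def2-TZVP//B3LYP-D3(BJ)/def2-SVP in the gas phase in the series. Beside it stands a range of 6.0 kcal/mol between the lowest and the highest value of the barrier in electronic energy above the separated molecules at B3LYP-D3(BJ)/def2-SVP in the gas phase in the series.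

Does the reaction energy go along with the barrier here?

Computed for the four members, in rising order of the reaction energy in electronic energy between the separate, relaxed molecules of the two sides at ωB97M-V/def2-TZVP//B3LYP-D3(BJ)/def2-SVP in the gas phase: the cyanomethyl member, -32.8 kcal/mol, and the vinyl member, -32.4 kcal/mol, about the same; the methyl member, -31.0 kcal/mol, and the methylsulfonyl member, -30.8 kcal/mol, about the same.

Among the four members, in two of the four pairs that differ in both, the lower barrier in electronic energy above the separated molecules at ωB97M-V/def2-TZVP//B3LYP-D3(BJ)/def2-SVP in the gas phase goes with the lower reaction energy between the separate, relaxed molecules of the two sides, in the other two with the higher: the two do not go one way together; in two further pairs the barrier differs though the reaction energy does not.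

The next questions concern the transition state, and for them the bond orders are of Wiberg's kind, in the IAO basis and the charges are IAO charges, at B3LYP-D3(BJ)/def2-SVP.

How far has the path come at that point? The transition state is early in all four members. The two new bonds can now be read one member at a time, beginning with the methylsulfonyl azide. N6-C8 has made 25% of its change in bond order at the transition state of the methylsulfonyl member, and N7-C2 has made 44% of its change in bond order. N7-C2 is further along than N6-C8 at the transition state of the methylsulfonyl member. The cyanomethyl azide comes next. N6-C8 has made 28% of its change in bond order at the transition state of the cyanomethyl member, and N7-C2 has made 43% of its change in bond order. N7-C2 is further along than N6-C8 at the transition state of the cyanomethyl member. The methyl and vinyl members complete the set. N6-C8 has made 31% of its change in bond order at the transition state of the methyl member, and N7-C2 has made 41% of its change in bond order. N6-C8 has made 29% of its change in bond order at the transition state of the vinyl member, and N7-C2 has made 42% of its change in bond order.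

Now the charges at the transition state, atom by atom, from the alkene to the azide. At the ring carbon of the alkene, in rising order of the charge on C8 at the transition state: the methyl member, 0.06 e, and the vinyl member, 0.07 e, and the cyanomethyl member, 0.08 e, about the same; the methylsulfonyl member, 0.11 e. At the methylene end the calculation has C2 with a charge of -0.29 e at the transition state of the methylsulfonyl member and C2 with a charge of -0.29 e at the transition state of the cyanomethyl member. Beside them stand C2 with a charge of -0.30 e at the transition state of the methyl member and C2 with a charge of -0.29 e at the transition state of the vinyl member.

Does the charge on N7 at the transition state go along with the barrier?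

The optimised structures place N7 with a charge of -0.12 e at the transition state of the methylsulfonyl member and N7 with a charge of -0.14 e at the transition state of the vinyl member. Next to these come N7 with a charge of -0.15 e at the transition state of the cyanomethyl member and N7 with a charge of -0.18 e at the transition state of the methyl member.

Among the four members, in every pair that differs in both, the lower barrier in electronic energy above the separated molecules at ωB97M-V/def2-TZVP//B3LYP-D3(BJ)/def2-SVP in the gas phase goes with the less negative charge on N7 at the transition state; in two further pairs the barrier differs though that charge does not.

Now N6, the atom with the varied group.

In the calculation, in rising order of the charge on N6 at the transition state: the methylsulfonyl member, -0.52 e; the cyanomethyl member, -0.26 e; the methyl member, -0.23 e, and the vinyl member, -0.22 e, about the same.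

Among the four members, in every pair that differs in both, the lower barrier in electronic energy above the separated molecules at ωB97M-V/def2-TZVP//B3LYP-D3(BJ)/def2-SVP in the gas phase goes with the more negative charge on N6 at the transition state; in one further pair the barrier differs though that charge does not.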